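Here is the problem as it is set. You are given the step `[H]/N=[C:8](\[CH:4]=C)[NH:7][CH:5]=O>>C=[CH:4][CH:5]=O.N=[C:8]=[NH:7]`, in which one molecule gives two. How high is the barrier, and where between the two sides does the transition state stand? The convention for the answer is this: unless something else is named, an energy here is an electronic energy at B3LYP-D3/TZVP in the gas phase, and a barrier is counted from the reactant as the data set optimised it on its own. The energies are the RGD1 data set's own, at B3LYP-D3/TZVP; the set assigned the saddle point to this reaction with a trained classifier and reports no path followed from it at a DFT level; bond orders and charges are ours, at B3LYP-D3(BJ)/def2-SVP on the data set's geometries.

Now the solution, and you begin with the drawn structures. What does the reactant `[H]/N=[C:8](\[CH:4]=C)[NH:7][CH:5]=O` look like? C8 is the middle carbon. It holds an imine nitrogen, the vinyl carbon C4 and the nitrogen N7, and N7 in turn holds the formyl carbon C5. What do the products ask for? In `C=[CH:4][CH:5]=O` the formyl carbon is bonded to the vinyl carbon. In `N=[C:8]=[NH:7]` the middle carbon has kept only its two nitrogens. You can list the changes from that. C5-C4 forms. C8-C4 breaks. N7-C5 breaks. N7-C8, drawn single in the reactant, rises to a double bond in the product. Which atoms take part? C4, C8, N7 and C5, so the reacting atoms make a ring of four atoms at the saddle point.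

How high would you put the barrier with no computer at hand? The forecaster reasoned that a ring of four atoms gives poor orbital overlap. It thought that the migrating carbon would be awkwardly held between two centres close to each other. The forecaster held that two closed-shell products and a good leaving fragment should help, yet it still expected the awkward ring to keep the barrier up.

For this case the calculation gives a barrier of 81.9 kcal/mol in electronic energy at B3LYP-D3/TZVP in the gas phase (above the reactant as the data set optimised it on its own). On the height of the barrier, the blind forecast of 52.0 kcal/mol for the barrier in electronic energy at B3LYP-D3/TZVP in the gas phase (above the reactant as the data set optimised it on its own) came out 29.9 kcal/mol too low. What of the two sides? The calculation gives a reaction energy of 25.3 kcal/mol in electronic energy at B3LYP-D3/TZVP in the gas phase (between the molecules of the two sides, each as the data set optimised it on its own). For the way back it gives a 56.7 kcal/mol reverse barrier in electronic energy at B3LYP-D3/TZVP in the gas phase (above the separate products, each as the data set optimised it on its own).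

Next, the geometry of the saddle point. The forecaster expected C8-C4 to be stretched considerably past a single bond. It reasoned that N7-C5 would be weakened by the developing leaving fragment, and that this bond should stay somewhat the shorter of the two. The calculated saddle point shows C5-C4 at 1.71 Å and C8-C4 at 1.97 Å and N7-C5 at 1.64 Å at the transition state. On the carbon-carbon bond that breaks, the forecast of 2.05 Å for C8-C4 came out 0.08 Å too long, which counts as a hit. On the nitrogen-carbon bond that breaks, the forecast of 1.90 Å for N7-C5 came out 0.26 Å too long.

How far has each bond come? You need a measure for that: the charges are IAO charges and the bond orders are of Wiberg's kind, in the IAO basis, at B3LYP-D3(BJ)/def2-SVP on the data set's geometries. By that measure C5-C4 has made 65% of its change in bond order at the transition state, and C8-C4 has made 63% of its change in bond order. For the third bond, N7-C5 has made 44% of its change in bond order. The bond between N7 and C8 enters too, and the calculation finds an N7-C8 bond order of 1.47. As an overall figure, on average the three forming and breaking bonds stand at 57% of their change in bond order. Where does that place the saddle point? This is a central transition state.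

In short: a barrier of 81.9 kcal/mol in electronic energy at B3LYP-D3/TZVP in the gas phase (above the reactant as the data set optimised it on its own); a central transition state.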